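Look at the two molecules as drawn before you think about any energy. The diene is `C[C:9]1=[CH:7][CH:3]=[CH:2]C1`, a five-membered ring in which C9 carries a methyl group, while C2 at the other end of the diene carries a hydrogen and sits next to the ring methylene. Its partner is `O=C[C:5](Cl)=[CH2:1]`. There C5 bears both a chlorine and the aldehyde group, and C1 is a plain methylene end. What has to happen? C9-C5 forms and C2-C1 forms. C9-C7 drops to a single bond, C3-C2 drops to a single bond, C5-C1 drops to a single bond, and C7-C3 rises to a double bond. The result is the bicyclic `C[C@]12C=C[C@H](C1)C[C@@]2(Cl)C=O`. The reacting atoms form a ring of six atoms at the transition state, which is endo, with the diene s-cis.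

Now you ask: how high is the barrier? That question has several parts. Counted from where? By which method? In which surroundings? You need a convention before any figure appears: unless something else is named, an energy here is an electronic energy at ωB97M-V/def2-TZVP on geometries from B3LYP-D3(BJ)/def2-SVP in the gas phase, and a barrier is counted from the separated molecules. Under that convention the saddle point comes with a barrier of 8.8 kcal/mol in electronic energy above the separated molecules at ωB97M-V/def2-TZVP//B3LYP-D3(BJ)/def2-SVP in the gas phase.

Start with the zero of the count. The two partners can meet in a complex on the way to the saddle point, and you may count from there as well. For the same saddle point you then have a barrier of 14.7 kcal/mol in electronic energy above the complex of the two partners at ωB97M-V/def2-TZVP//B3LYP-D3(BJ)/def2-SVP in the gas phase. How far apart do the two zeros lie at the level of the geometries? Here counted from the complex of the two partners the barrier in electronic energy at B3LYP-D3(BJ)/def2-SVP in the gas phase is 9.0 kcal/mol higher than counted from the separated molecules. Keep basis-set superposition in mind: with a double-zeta basis, partners that sit close use each other's basis functions, so the complex and the saddle point both come out a few kcal/mol too low relative to the separated molecules.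

Next, keep the geometries and change the method. What does each one say? Side by side, on the geometries optimised at B3LYP-D3(BJ)/def2-SVP, the saddle point's and those of the minima on both sides, the barrier in electronic energy above the separated molecules in the gas phase comes to 0.7 kcal/mol at B3LYP-D3(BJ)/def2-SVP, 4.8 kcal/mol at M06-2X/6-31G(d), 7.6 kcal/mol at M06-2X/def2-TZVP, 5.6 kcal/mol at ωB97X-D/def2-SVP and 8.8 kcal/mol at ωB97M-V/def2-TZVP. You can also read these as shifts against the geometry's own method. One of them: set against B3LYP-D3(BJ)/def2-SVP, M06-2X/6-31G(d)//B3LYP-D3(BJ)/def2-SVP raises the barrier, counted from the separated molecules, by 4.0 kcal/mol, both in electronic energy in the gas phase. With a different basis on the same functional, set against B3LYP-D3(BJ)/def2-SVP, M06-2X/def2-TZVP//B3LYP-D3(BJ)/def2-SVP raises the barrier, counted from the separated molecules, by 6.9 kcal/mol, both in electronic energy in the gas phase. And for the remaining one, set against B3LYP-D3(BJ)/def2-SVP, ωB97X-D/def2-SVP//B3LYP-D3(BJ)/def2-SVP raises the barrier, counted from the separated molecules, by 4.9 kcal/mol, both in electronic energy in the gas phase.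

Finally the surroundings. What does a continuum of acetonitrile do? In one model, going from the gas phase to a conductor-like polarizable continuum model of acetonitrile at B3LYP-D3(BJ)/def2-SVP, in electronic energy, moves the barrier, counted from the separated molecules, by 0.7 kcal/mol, which counts as about the same. In the other, going from the gas phase to the SMD (solvation model based on density) continuum model of acetonitrile at B3LYP-D3(BJ)/def2-SVP, in electronic energy, moves the barrier, counted from the separated molecules, by 0.1 kcal/mol, which counts as about the same. And toluene? In the one model, going from the gas phase to a conductor-like polarizable continuum model of toluene at B3LYP-D3(BJ)/def2-SVP, in electronic energy, moves the barrier, counted from the separated molecules, by 0.3 kcal/mol, which counts as about the same. In the other model, going from the gas phase to the SMD (solvation model based on density) continuum model of toluene at B3LYP-D3(BJ)/def2-SVP, in electronic energy, moves the barrier, counted from the separated molecules, by 0.7 kcal/mol, which counts as about the same.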